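`c1ccc(O[C@@H:3]2[CH2:9][C:5](c3ccccc3)=[N:2]2)cc1`

What number does "the barrier" of the following step stand for? In the reactant, C3 carries a phenoxy group and one hydrogen, C5 carries a phenyl group, and C9 is a methylene group bonded to both C3 and C5. N2 joins C3 and C5, with a double bond to C5. The reaction as drawn is `c1ccc(O[C@@H:3]2[CH2:9][C:5](c3ccccc3)=[N:2]2)cc1>>c1ccc(O/[CH:3]=[N:2]/[C:5](c2ccccc2)=[CH2:9])cc1`. The reactant contains a four-membered ring, and the product has no such ring. C9-C3 breaks. C9-C5 rises to a double bond and N2-C3 rises to a double bond, and C5-N2 drops to a single bond. As drawn, from left to right, this step is a four-electron ring opening of a 1-azetine.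

How high is the saddle point of this step? How does that figure move from one kind of energy to the next? From which minimum is it counted? And where does the step end?

To answer, energies are given in electronic energy at ωB97M-V/def2-TZVP//B3LYP-D3(BJ)/def2-SVP in the gas phase, unless something else is named, and a barrier is counted from the reactant at its lowest located minimum. On this convention the step has a barrier of 28.9 kcal/mol in electronic energy above the reactant at its lowest located minimum at ωB97M-V/def2-TZVP//B3LYP-D3(BJ)/def2-SVP in the gas phase.

Now the kinds of energy, starting from that bare electronic figure. The first stop is a barrier of 27.3 kcal/mol in electronic energy with zero-point energy above the reactant at its lowest located minimum at ωB97M-V/def2-TZVP//B3LYP-D3(BJ)/def2-SVP in the gas phase. Taken as a shift, going from electronic energy to electronic energy with zero-point energy at B3LYP-D3(BJ)/def2-SVP in the gas phase lowers the barrier, counted from the reactant at its lowest located minimum, by 1.6 kcal/mol. Enthalpy comes next, and the calculation returns a barrier of 27.2 kcal/mol in enthalpy above the reactant at its lowest located minimum at ωB97M-V/def2-TZVP//B3LYP-D3(BJ)/def2-SVP in the gas phase. In the same way, going from electronic energy to enthalpy at B3LYP-D3(BJ)/def2-SVP in the gas phase lowers the barrier, counted from the reactant at its lowest located minimum, by 1.7 kcal/mol. The step then reaches free energy, with a barrier of 27.3 kcal/mol in free energy (harmonic, 1 atm) above the reactant at its lowest located minimum at ωB97M-V/def2-TZVP//B3LYP-D3(BJ)/def2-SVP in the gas phase. As a shift, going from electronic energy to free energy (harmonic, 1 atm) at B3LYP-D3(BJ)/def2-SVP in the gas phase lowers the barrier, counted from the reactant at its lowest located minimum, by 1.6 kcal/mol. A separate treatment of the low modes gives a barrier of 27.3 kcal/mol in free energy (low modes after Grimme, 1 atm) above the reactant at its lowest located minimum at ωB97M-V/def2-TZVP//B3LYP-D3(BJ)/def2-SVP in the gas phase. Its shift is plain too: going from electronic energy to free energy (low modes after Grimme, 1 atm) at B3LYP-D3(BJ)/def2-SVP in the gas phase lowers the barrier, counted from the reactant at its lowest located minimum, by 1.5 kcal/mol.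

The standard state of a free energy is the reference pressure or concentration to which every species is referred. Changing it gives the step a barrier of 27.3 kcal/mol in free energy (harmonic, 1 M) above the reactant at its lowest located minimum at ωB97M-V/def2-TZVP//B3LYP-D3(BJ)/def2-SVP in the gas phase. Here going from electronic energy to free energy (harmonic, 1 M) at B3LYP-D3(BJ)/def2-SVP in the gas phase lowers the barrier, counted from the reactant at its lowest located minimum, by 1.6 kcal/mol. With the low modes treated separately, the step has a barrier of 27.3 kcal/mol in free energy (low modes after Grimme, 1 M) above the reactant at its lowest located minimum at ωB97M-V/def2-TZVP//B3LYP-D3(BJ)/def2-SVP in the gas phase. For this last kind, going from electronic energy to free energy (low modes after Grimme, 1 M) at B3LYP-D3(BJ)/def2-SVP in the gas phase lowers the barrier, counted from the reactant at its lowest located minimum, by 1.5 kcal/mol.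

Every barrier so far starts from the reactant at its lowest located minimum. The minimum at the reactant end of the path is a starting point of its own, and the count from there gives a barrier of 27.2 kcal/mol in electronic energy above the minimum at the reactant end of the path at ωB97M-V/def2-TZVP//B3LYP-D3(BJ)/def2-SVP in the gas phase.

That leaves the end of the step. The step has a reaction energy of -4.2 kcal/mol in electronic energy between the minima at the two ends of the path at ωB97M-V/def2-TZVP//B3LYP-D3(BJ)/def2-SVP in the gas phase. It also has a reaction energy of -9.8 kcal/mol in electronic energy between the minima at the two ends of the path at B3LYP-D3(BJ)/def2-SVP in the gas phase.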